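A: Start with the molecule as drawn, `Fc1cccc([C@:2]23O[C@H:3]([CH:1]=[CH:9]2)[C:8](C(F)(F)F)=[C:6]3C(F)(F)F)c1`. C2 is a bridgehead carrying the fluorophenyl ring. C3 is the other bridgehead, and it carries only hydrogen. An oxygen links the two bridgeheads.

B: And the two carbon bridges?

A: C1 and C9 make up the bare bridge, with one hydrogen on each carbon. C6 and C8 make up the other bridge, and each of these carbons bears a trifluoromethyl group. C2 is bonded to C9 and C6, while C3 is bonded to C1 and C8.

B: What can leave, then?

A: Either carbon bridge, as an alkyne. On one path C2-C9 and C3-C1 break, which gives acetylene, `C#C`, and the furan `Fc1cccc(-[c:2]2o[cH:3][c:8](C(F)(F)F)[c:6]2C(F)(F)F)c1`. On the other path C2-C6 and C3-C8 break, which gives the fluorinated alkyne `FC(F)(F)C#CC(F)(F)F` and the furan `Fc1cccc(-c2ccco2)c1`. I will call them the acetylene path and the alkyne path.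

B: Which atoms stay in the ring each time?

A: On the acetylene path the remaining ring holds C2, C3, C6, C8 and the oxygen. On the alkyne path it holds C2, C3, C1, C9 and the oxygen.

B: What would one forecast from these structures alone?

A: The forecaster thought that the contrast would lie in which bonds break and which alkyne leaves. It reasoned that the trifluoromethyl groups would weaken C2-C6 and C3-C8. It argued that the departing electron-poor alkyne should interact well with the electron-rich fragment left behind. The forecaster reasoned that a furan without trifluoromethyl groups would develop its stabilisation more fully. Acetylene would offer no such help, and the furan it left behind would be electron-depleted. The forecaster expected that the alkyne path would have the lower barrier by a clear margin.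

B: And the order of the barriers?

A: Energies are given in electronic energy at ωB97M-V/def2-TZVP//B3LYP-D3(BJ)/def2-SVP in the gas phase, unless something else is named, and a barrier is counted from the reactant at its lowest located minimum. The blind forecast that the loss of more substituted bridge path would have the lower barrier holds: the barrier in electronic energy above the reactant at its lowest located minimum at ωB97M-V/def2-TZVP//B3LYP-D3(BJ)/def2-SVP in the gas phase on the loss of less substituted bridge path, 39.8 kcal/mol, is higher than that on the loss of more substituted bridge path, 35.7 kcal/mol.

B: The size of the gap?

A: The blind forecast of 5.0 kcal/mol for the gap by which the loss of more substituted bridge path would lie below the other, both barriers taken in electronic energy above the reactant at its lowest located minimum at ωB97M-V/def2-TZVP//B3LYP-D3(BJ)/def2-SVP in the gas phase, came out 0.9 kcal/mol too large, which counts as a hit.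

B: Now the transition states. What terms do you use for their structures?

A: Here by bond order is meant the Wiberg bond order in the IAO basis, by charge the IAO charge, at B3LYP-D3(BJ)/def2-SVP.

B: Then what does the acetylene path look like at its saddle point?

A: The optimised structure has lengths of 2.19 Å for C2-C9 and 2.06 Å for C3-C1 at the transition state of the loss of less substituted bridge path.

B: And the alkyne path?

A: There the saddle point has lengths of 2.35 Å for C2-C6 and 2.02 Å for C3-C8 at the transition state of the loss of more substituted bridge path.

B: Where does that leave the two paths?

A: The loss of more substituted bridge path is favoured over the loss of less substituted bridge path, of the paths computed, and the barrier in electronic energy above the reactant at its lowest located minimum at ωB97M-V/def2-TZVP//B3LYP-D3(BJ)/def2-SVP in the gas phase of the loss of more substituted bridge path lies 4.1 kcal/mol below that of the loss of less substituted bridge path.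

B: What sets the two transition states apart? Take position along the path.

A: The transition state of the loss of less substituted bridge path is central, while the transition state of the loss of more substituted bridge path is late.

B: And the charges at the bridgeheads?

A: The two paths are about the same in the charge on C2 and the charge on C3, all at the transition state.

B: What about the atoms of the departing bridge?

A: The calculation has C1 with a charge of -0.20 e at the transition state of the loss of less substituted bridge path and C9 with a charge of -0.20 e. For the other bridge it has C8 with a charge of -0.09 e at the transition state of the loss of more substituted bridge path and C6 with a charge of -0.12 e.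

B: Now the product side.

A: Between the separated products and the reactant, the reaction energy in electronic energy between the separate, relaxed molecules of the two sides at ωB97M-V/def2-TZVP//B3LYP-D3(BJ)/def2-SVP in the gas phase on the loss of more substituted bridge path, 23.6 kcal/mol, is higher than that on the loss of less substituted bridge path, 14.6 kcal/mol.

B: And the barriers from the method used for the geometries?

A: There, the barrier in electronic energy above the reactant at its lowest located minimum at B3LYP-D3(BJ)/def2-SVP in the gas phase on the loss of less substituted bridge path, 34.0 kcal/mol, is higher than that on the loss of more substituted bridge path, 28.6 kcal/mol.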